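Which bonds have to be made and broken? In `CCO/[CH:2]=[CH:4]\[CH2:6][N:7]=[N+:1]=[N-:5]>>CCO[C@@H:2]([CH:4]=[CH2:6])[N:5]=[N+:1]=[N-:7]`, N5-C2 forms and N7-C6 breaks.

The step drawn here, read from left to right, is a [3,3]-sigmatropic shift of an allylic azide (Winstein rearrangement).

What does the reactant carry at these atoms? C6 is a methylene carbon bonded to C4 and to N7, the inner end of the azide chain N7, N1, N5. N1 carries the positive formal charge and N5, the free end, the negative one. C2 and C4 each bear one hydrogen and are joined by a double bond, and C2 also bears the ethoxy group through its oxygen.

What is new in the product? C4-C2 drops to a single bond and C6-C4 rises to a double bond. C6 is now a terminal methylene, C2 a stereocentre bearing hydrogen, the ethoxy group, C4 and N5, and N7 the free end of the azide with the negative charge.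

On geometries from B3LYP-D3(BJ)/def2-SVP throughout: electronic energies in the gas phase, with barriers from the reactant at its lowest located minimum. The barrier of this step: 21.7 kcal/mol at B3LYP-D3(BJ)/def2-SVP; 24.8 kcal/mol at ωB97M-V/def2-TZVP; the move, +3.1 kcal/mol. In its class the 141 steps computed alike have a median move of +2.3 kcal/mol; eight of ten of those steps lie between +1.5 kcal/mol and +3.1 kcal/mol: this step lies at the upper edge of that span. For a next step of this class computed alike, add the class's median to its barrier at B3LYP-D3(BJ)/def2-SVP and allow 0.8 kcal/mol either way for the barrier at ωB97M-V/def2-TZVP: eight of ten or more of the steps counted came within the allowance. With nothing added this step's barriers at B3LYP-D3(BJ)/def2-SVP and at ωB97M-V/def2-TZVP lie 3.1 kcal/mol apart; after the median is added the sum, 24.0 kcal/mol, stands 0.8 kcal/mol away, within the allowance. The 141 steps counted include this step.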